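In the step `N#C[C:4]1=[CH:2][CH:1]=[CH:7]CC1.C[C:3]#[C:5]C#N>>C[C:3]1=[C:5](C#N)[C@@H:7]2CC[C@@:4]1(C#N)[CH:2]=[CH:1]2`, what stands at the reacting atoms, which bonds are new on the product side, and which are gone? C4 carries a cyano group and has a methylene carbon as a ring neighbour; C7, at the other end of the diene, carries one hydrogen and also has a methylene neighbour. C3 carries a methyl group and C5 a cyano group. The step drawn here, read from left to right, is a Diels-Alder reaction with an alkyne as the dienophile. The diene `N#C[C:4]1=[CH:2][CH:1]=[CH:7]CC1` is a six-membered carbon ring with the double bonds C4-C2 and C1-C7, joined by the single bond C2-C1, and two adjacent methylene carbons complete the ring between C7 and C4. The dienophile `C[C:3]#[C:5]C#N` is a nitrile whose triple bond C3-C5 links the two alkyne carbons. The product `C[C:3]1=[C:5](C#N)[C@H:7]2[CH:1]=[CH:2][C@:4]1(C#N)CC2` is bicyclic: C4 and C7 are linked by three two-carbon bridges, namely C3 and C5, C2 and C1, and the two methylene carbons. C4-C3 is a new bond, and C7-C5 is a new bond. No bond breaks. C4-C2 drops to a single bond, C1-C7 drops to a single bond, C2-C1 rises to a double bond, and C3-C5 drops to a double bond. All energies are electronic energies in the gas phase; one set of geometries, optimised at B3LYP-D3(BJ)/def2-SVP, serves both levels; reaction energies are differences between the separate, relaxed molecules of the two sides. This step's reaction energy reads -33.5 kcal/mol at B3LYP/def2-SVP and -44.4 kcal/mol at B3LYP-D3(BJ)/def2-SVP; the shift is -10.9 kcal/mol. Among the 121 steps counted for this class, the shift has its median at -8.6 kcal/mol; -10.8 kcal/mol to -6.9 kcal/mol holds eight of ten; this step is among those counted and lies under that span. With a further step of this class in hand, the class's rule gives its reaction energy at B3LYP-D3(BJ)/def2-SVP as the one at B3LYP/def2-SVP less 8.6 kcal/mol, give or take 2.2 kcal/mol, as far as that span reaches from the median; the margin is on the shift between the two levels alone, not on how accurate either level is. Applied to this step, the rule turns -33.5 kcal/mol into -42.1 kcal/mol (less 8.6 kcal/mol); at B3LYP-D3(BJ)/def2-SVP the calculation gives -44.4 kcal/mol; 2.3 kcal/mol apart, outside the margin.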